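`F[C:7]([CH:8]=[CH2:3])=[CH2:2].O=C[C:9](Cl)=[CH2:1]`

The ring of atoms in which the bonds change has six members: C3, C8, C7, C2, C9, C1 and back to C3. Four of these atoms come from the diene `C=CC(=C)F`, labelled `F[C:7]([CH:8]=[CH2:3])=[CH2:2]`, and two come from the alkene `C=C(Cl)C=O`, labelled `O=C[C:9](Cl)=[CH2:1]`. The whole step as drawn: `F[C:7]([CH:8]=[CH2:3])=[CH2:2].O=C[C:9](Cl)=[CH2:1]>>O=C[C@@:9]1(Cl)[CH2:2][C:7](F)=[CH:8][CH2:3][CH2:1]1`.

Diene first. It is an open chain of four carbons, and its two ends, C2 and C3, are methylene carbons. The inner carbon C7 carries the fluorine and is bonded to C2. The other inner carbon, C8, carries one hydrogen and is bonded to C3. Now the alkene. C1 is its methylene end. C9, the other end, has no hydrogen and carries a chlorine and an aldehyde group. Worth keeping straight for later: the chlorine and the aldehyde group sit on the same carbon, and that carbon is a reacting atom, as is C7 with its fluorine.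

What happens at the atoms: C3-C1 forms and C2-C9 forms, two new carbon-carbon single bonds. No bond breaks outright. C3-C8, C7-C2 and C1-C9 each drop to a single bond, and C8-C7 rises to a double bond. The transition state is endo, with the diene s-cis.

The product is `O=C[C@]1(Cl)CCC=C(F)C1`, labelled `O=C[C@@:9]1(Cl)[CH2:2][C:7](F)=[CH:8][CH2:3][CH2:1]1`, a cyclohexene. Its six-membered ring holds one double bond, with the fluorine still on C7 and the hydrogen still on C8. C2, C3 and C1 are now ring methylenes. C2 stands between C7 and C9, while C3 and C1 are neighbours on the other path from C8 to C9. C9 is a ring carbon with four carbon or chlorine neighbours and no hydrogen: it keeps the chlorine and the aldehyde group and is the stereocentre of the product as drawn.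

This reaction's class has a card, which rests on 43 reactions of our own computing; each is, as drawn, a Diels-Alder reaction, and has a path that joins its two ends; all of them are computed here along the path that puts the dienophile's carbonyl, cyano or nitro group endo (under the diene, towards its two inner carbons) and places the carbon that bears it 1,3 to the diene's substituted carbon on the new ring, and pair a 2-substituted open-chain diene with a 1,1-disubstituted alkene. A barrier counts from the separated molecules; all energies are electronic, at ωB97M-V/def2-TZVP//B3LYP-D3(BJ)/def2-SVP in the gas phase. The card's median barrier is 16.9 kcal/mol, and eight of ten of its barriers lie between 14.4 kcal/mol and 19.2 kcal/mol. How far such an estimate carries, the members show: left out in turn and given the median of the others, they are missed by 1.6 kcal/mol on the mean; for 63% of them the estimate lies within two kcal/mol. This reaction's own estimate, made without it, is 16.9 kcal/mol. The calculation gives a barrier of 17.2 kcal/mol. That lies inside the span of the card's middle eight tenths. The estimate is 0.3 kcal/mol too low; this miss is smaller than the card's mean error, 1.6 kcal/mol. At the saddle point, for C3-C1 the card's middle eight tenths run from 1.98 Å to 2.11 Å, the card's estimate is 2.04 Å, the calculated length 1.99 Å; for C2-C9 the card's middle eight tenths run from 2.44 Å to 2.68 Å, the card's estimate is 2.54 Å, the calculated length 2.70 Å. Judged by how far the bond changes have come, the transition state is early.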